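`CC(=O)[CH:7]=[N+:5]=[N-:6].c1coc([C:8]#[CH:9])n1>>CC(=O)[C@@H:7]1[N:5]=[N:6][C:8](c2ncco2)=[CH:9]1`

`C[CH:7]=[N+:5]=[N-:6].c1coc([C:8]#[CH:9])n1>>C[C@H:7]1[N:5]=[N:6][C:8](c2ncco2)=[CH:9]1`

The two reactions shown share their class: either one, taken from left to right as drawn, is a 1,3-dipolar cycloaddition of a diazo compound to an alkyne.

One change between the two: the acetyl member carries an acetyl group on C7, joined through its carbonyl carbon, where the methyl member carries a methyl group. The left-hand side of each member is two separate molecules. One is the diazo compound, a chain of C7, N5 and N6, with C7 double-bonded to N5, a formal plus charge on N5, a formal minus charge on N6, and one hydrogen on C7 beside the changed group. The other is the alkyne, with C9-C8 as its triple bond, a hydrogen on C9 and an oxazole ring on C8. The right-hand side of each member is one molecule, built on a five-membered ring of C7, N5, N6, C8 and C9. Two bonds are new there: C7-C9 forms and N6-C8 forms. C7-N5 drops to a single bond, C9-C8 drops to a double bond, and both formal charges are gone. The changed group stands directly on C7, an atom whose bonds change, on both sides: on the left on the diazo carbon, on the right on the ring carbon between N5 and C9.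

Lower means further towards the negative; at 1.0 kcal/mol or less apart, two reaction energies are too close to call; one definition serves both members: right-hand side less left-hand side, taken between the separate, relaxed molecules of the two sides; the reaction energies compared are electronic ones, from the single level B3LYP-D3(BJ)/def2-SVP; the structures of reactants and products were optimised once, in the gas phase, and both media use them.

For the reaction energy in the gas phase the calculation returns -48.4 kcal/mol for the acetyl member and -58.5 kcal/mol for the methyl member, so that the methyl member lies 10.1 kcal/mol lower.

The acetyl member's reaction energy in a conductor-like polarizable continuum model of toluene amounts to -48.1 kcal/mol, the methyl member's to -59.1 kcal/mol, so that the methyl member lies 11.0 kcal/mol lower.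

Run the methyl member's reaction forwards and the acetyl member's backwards, on paper: the energy of that exchange is the methyl member's reaction energy less the acetyl member's.

As the medium changes, the acetyl member's reaction energy shifts by +0.3 kcal/mol, the methyl member's by -0.6 kcal/mol; that takes the difference from -10.1 kcal/mol to -11.0 kcal/mol: a change of 0.9 kcal/mol.

For 329 pairs from 315 reactions of the class, 0.3 kcal/mol is the median size of a difference's change, 0.5 kcal/mol that of a reaction energy's shift; in eight pairs out of ten the change is 0.8 kcal/mol or less; a lower member is named in the gas phase in 261 pairs; in the conductor-like model of toluene that member stays lower in 241, gives way in none, and the call is too close in 20; this pair is part of that count.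

For one more pair from the class, take the difference as it stands in the gas phase and use that value in the conductor-like model of toluene: eight pairs out of ten stay within 0.8 kcal/mol; of the 261 ranked pairs the ranking survives in 241; the 0.3 kcal/mol of a difference compares with 0.5 kcal/mol for a reaction energy on its own: larger, though not double; the 0.8 kcal/mol reflects how the differences scatter, not how accurate the continuum model is.

Held against that rule, this pair's difference changes by 0.9 kcal/mol, outside the rule's 0.8 kcal/mol; the ranking is the same both times: the methyl member lies lower in the gas phase and in the conductor-like model of toluene.

How often such an estimate holds was counted on some computed cases of the class; for further cases it may hold less often.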